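B: How high is the climb in this step, and where does the moving atom stand at its top?

A: Start from the drawing: `C[S@@H+:8][Si-:1](c1ccc(Br)cc1)c1ccc(Br)cc1>>C[S:8][SiH:1](c1ccc(Br)cc1)c1ccc(Br)cc1`. The step drawn here, read from left to right, is a shift of a hydrogen from sulfur to silicon in the Lewis adduct of a silylene with a single thiol molecule, the second half of the insertion into the S-H bond, computed in the gas phase.

B: Which bonds have to change?

A: Si1-H8 forms and S8-H8 breaks. S8 carries the methyl group and a formal positive charge. Si1 carries the two bromophenyl rings and a formal negative charge. In the product, both formal charges are gone.

B: So one hydrogen has to pass between two neighbouring atoms. How long are its two bonds at the saddle point?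

A: The optimised structure has Si1-H8 at 1.67 Å and S8-H8 at 1.61 Å at the transition state. For comparison, the two ends of the path carry S8-H8 at 1.35 Å at the reactant end of the path and Si1-H8 at 1.49 Å at the product end of the path.

B: Which of the two bonds has come further?

A: We need a convention for that: charges are IAO charges and bond orders are Wiberg bond orders in the IAO basis, at B3LYP-D3(BJ)/def2-SVP. The saddle point has a bond order of 0.51 for Si1-H8 at the transition state and a bond order of 0.45 for S8-H8. In the calculation, Si1-H8 has covered 57% of the way to its product bond order, and S8-H8 has covered 55% of the way to its product bond order. Si1-H8 and S8-H8 are about equally far along at the transition state. The transition state is central, and along the path the bonds change in one stage.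

B: Si1-S8 is drawn single on both sides. What is its order at the top?

A: The saddle point holds a bond order of 0.69 for Si1-S8 at the transition state.

B: Which way do the electrons go as the hydrogen moves?

A: Look at each atom at both points. Silicon appears as Si1 with a charge of 0.27 e at the reactant end of the path and as Si1 with a charge of 0.47 e at the transition state. Sulfur appears as S8 with a charge of 0.19 e at the reactant end of the path and as S8 with a charge of -0.05 e at the transition state. The travelling atom itself appears as H8 with a charge of 0.10 e at the reactant end of the path and as H8 with a charge of 0.06 e at the transition state.

B: Which bond carries the motion across the saddle?

A: The structure has a single imaginary frequency of 802i cm-1. Here, of the stretching of the two forming and breaking bonds in the imaginary mode, Si1-H8 makes up 38%. The other bond completes the account: of the stretching of the two forming and breaking bonds in the imaginary mode, S8-H8 makes up 62%.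

B: Now the energies. What does the crossing cost?

A: To fix the terms, here the level is ωB97M-V/def2-TZVP//B3LYP-D3(BJ)/def2-SVP in the gas phase, energies are told in electronic energy and a barrier is measured from the minimum at the reactant end of the path, save where something else is named. The climb comes out as a barrier that comes to 16.2 kcal/mol above the minimum at the reactant end of the path, in electronic energy at ωB97M-V/def2-TZVP//B3LYP-D3(BJ)/def2-SVP in the gas phase.

B: And where does the step end?

A: The calculation closes the step with a reaction energy that comes to -49.4 kcal/mol between the minima at the two ends of the path, in electronic energy at ωB97M-V/def2-TZVP//B3LYP-D3(BJ)/def2-SVP in the gas phase.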